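`C1CC1O[CH:8]=[O:1]`

Three atoms make up the ring in which everything happens at the saddle point: O1, C8 and H8. They belong to the formate end of `[O:1]=[CH:8]OC1CC1`, where C8 carries H8, is drawn with a double bond to O1, and is tied through the ester oxygen to a cyclopropyl group. With labels the step is `C1CC1O[CH:8]=[O:1]>>C1CC1[O+]=[C-:8][OH:1]`. H8 hops from carbon to the neighbouring oxygen. The C8-H8 bond breaks and the O1-H8 bond forms, and the O1-C8 bond drops to a single bond while the bond from C8 to the ester oxygen, as drawn, rises to a double bond. The cyclopropyl group and the ester oxygen keep their places, though the drawing of `[OH:1][C-:8]=[O+]C1CC1` puts a positive charge on that oxygen and a negative one on C8, which has nothing left on it but two oxygens.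

For somebody who makes molecules, the practical question is how high the hill is for such a hop. A second question comes with it: how does the height depend on the level chosen to evaluate it? The saddle point and the two minima next to it were optimised once, at B3LYP-D3(BJ)/def2-SVP, and the other levels are single points on those structures. Before any energy, the convention: barriers are counted from the minimum at the reactant end of the path; unless something else is named they are given in electronic energy, in the gas phase, at B3LYP-D3(BJ)/def2-SVP.

At the geometry's own level the hydrogen shift has an 80.8 kcal/mol barrier in electronic energy above the minimum at the reactant end of the path at B3LYP-D3(BJ)/def2-SVP in the gas phase. Leaving out the dispersion term, the calculation finds an 80.6 kcal/mol barrier in electronic energy above the minimum at the reactant end of the path at B3LYP/def2-SVP//B3LYP-D3(BJ)/def2-SVP in the gas phase. Next in the row comes an 80.0 kcal/mol barrier in electronic energy above the minimum at the reactant end of the path at M06-2X/def2-TZVP//B3LYP-D3(BJ)/def2-SVP in the gas phase. The last level yields a 78.5 kcal/mol barrier in electronic energy above the minimum at the reactant end of the path at ωB97M-V/def2-TZVP//B3LYP-D3(BJ)/def2-SVP in the gas phase.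

What about the energy of the product side? The geometry's own level has a 46.6 kcal/mol reaction energy in electronic energy between the minima at the two ends of the path at B3LYP-D3(BJ)/def2-SVP in the gas phase, and the same level minus its dispersion term has a 46.6 kcal/mol reaction energy in electronic energy between the minima at the two ends of the path at B3LYP/def2-SVP//B3LYP-D3(BJ)/def2-SVP in the gas phase. Then there is a 43.2 kcal/mol reaction energy in electronic energy between the minima at the two ends of the path at M06-2X/def2-TZVP//B3LYP-D3(BJ)/def2-SVP in the gas phase. The fourth value is a 42.4 kcal/mol reaction energy in electronic energy between the minima at the two ends of the path at ωB97M-V/def2-TZVP//B3LYP-D3(BJ)/def2-SVP in the gas phase.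

Now the barrier shifts against the geometry's own level, in the same order. On the dispersion term, at B3LYP-D3(BJ)/def2-SVP, in electronic energy, the D3(BJ) dispersion term moves the barrier, counted from the minimum at the reactant end of the path, by 0.2 kcal/mol, which counts as about the same. For the next level, going from B3LYP-D3(BJ)/def2-SVP to M06-2X/def2-TZVP//B3LYP-D3(BJ)/def2-SVP, in electronic energy in the gas phase, moves the barrier, counted from the minimum at the reactant end of the path, by 0.8 kcal/mol, which counts as about the same. And finally, going from B3LYP-D3(BJ)/def2-SVP to ωB97M-V/def2-TZVP//B3LYP-D3(BJ)/def2-SVP, in electronic energy in the gas phase, lowers the barrier, counted from the minimum at the reactant end of the path, by 2.3 kcal/mol.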